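`c1cncc(-c2cc[c:2]([N:5]=[N+:1]=[N-:3])[n:7]c2)c1`

Let us start at the board with what is drawn. We have a pyridine ring with two substituents. The azide group sits on C2 and is attached through N5, and the chain runs on from N5 to N1 and ends at N3. As drawn, N1 carries a formal plus charge and N3 a formal minus charge. Right next to C2 in the ring stands the ring nitrogen N7, with a lone neighbouring carbon on its other side. A second pyridine ring stands on the ring carbon across from C2, and none of its atoms bears a label. Written out, the step is `c1cncc(-c2cc[c:2]([N:5]=[N+:1]=[N-:3])[n:7]c2)c1>>c1cncc(-c2cc[c:2]3[n:5][n:1][n:3][n:7]3c2)c1`. As drawn, from left to right, this step is an azide-tetrazole ring closure.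

Now we compare the two sides. Both have the same atoms, so nothing leaves and nothing is added. On the left, N3 is bonded to N1 alone. On the right, N3 is bonded to N1 and to N7, so the new bond N7-N3 forms. The product has a five-membered ring of four nitrogens and one carbon, fused to the six-membered ring, and it is drawn with no formal charges. N5 stays bonded to C2 and N1 on both sides. Besides N7-N3, we keep our eyes on C2-N5 and N1-N3.

How high is the barrier on the way to the N7-N3 bond, and how do the two ends of the path compare in energy? Energies are given in electronic energy at B3LYP-D3(BJ)/def2-SVP in the gas phase, unless something else is named, and a barrier is counted from the minimum at the reactant end of the path. Charges are IAO charges and bond orders are Wiberg bond orders in the IAO basis.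

Our eyes go to N7 and N3. At 4% of the stretch of the path in which the bonds change the electronic energy at B3LYP-D3(BJ)/def2-SVP in the gas phase is 14.9 kcal/mol above the minimum at the reactant end of the path, with N7-N3 at 2.42 Å (bond order 0.10).

Where does the transition state lie? The transition state lies at 48% of the stretch of the path in which the bonds change. Judged by how far the bond changes have come, the transition state is early.

In how many stages does the change of the bonds take place? Along the path the bonds change in one stage.

And the height of the saddle point? The calculation gives a 20.9 kcal/mol barrier in electronic energy above the minimum at the reactant end of the path at B3LYP-D3(BJ)/def2-SVP in the gas phase. Beside it stands a 20.4 kcal/mol barrier in electronic energy above the minimum at the reactant end of the path at ωB97M-V/def2-TZVP//B3LYP-D3(BJ)/def2-SVP in the gas phase.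

At the saddle point we look at N7 and N3 again. At 48% of the stretch of the path in which the bonds change the electronic energy at B3LYP-D3(BJ)/def2-SVP in the gas phase is 20.9 kcal/mol above the minimum at the reactant end of the path, with N7-N3 at 1.97 Å (bond order 0.45).

At 48% of that stretch the path is not yet at its end: the energy there lies 18.8 kcal/mol above the minimum at the product end of the path. The step comes out with a 2.1 kcal/mol reaction energy in electronic energy between the minima at the two ends of the path at B3LYP-D3(BJ)/def2-SVP in the gas phase. B3LYP-D3(BJ)/def2-SVP puts this step's reaction energy too high: on the same geometries ωB97M-V/def2-TZVP gives -3.8 kcal/mol. In electronic energy the step is therefore downhill, not uphill.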